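`CC(C)(C)[C:2]1=[CH:11][C@:1]2(C(F)(F)F)[C:7](=O)[O:3][C@H:8]1[CH:9]=[CH:4]2>>O=[C:7]=[O:3].CC(C)(C)[c:2]1[cH:8][cH:9][cH:4][c:1](C(F)(F)F)[cH:11]1`

`CO[C:2]1=[CH:11][C@@:1]2(C(F)(F)F)[C:7](=O)[O:3][C@@H:8]1[CH:9]=[CH:4]2>>O=[C:7]=[O:3].CO[c:2]1[cH:8][cH:9][cH:4][c:1](C(F)(F)F)[cH:11]1`

The two reactions drawn here belong to one class: read from left to right, each is a retro-Diels-Alder loss of carbon dioxide from the bicyclic adduct of a 2-pyrone and an alkyne.

The single change between the two structures is the group on C2: a tert-butyl group in the tert-butyl member, a methoxy group in the methoxy member. The rest of the connectivity is common to both. Each reactant is a bicyclic lactone: a six-membered carbocycle with two opposite ring atoms spanned by a two-atom bridge. The bridgeheads are C1, which carries a trifluoromethyl group, and C8, which carries a hydrogen. Three two-atom bridges join them. In one, C2 is attached to C8 and double-bonded to C11, which is attached to C1. In another, C9 is attached to C8 and double-bonded to C4, which is attached to C1. The third is the lactone unit, with the carbonyl carbon C7 bonded to C1 and the ring oxygen O3 bonded to C8. In both reactions two bonds break, C1-C7 and C8-O3, and no new bond forms between atoms that were apart. C2 stands in neither broken bond; it is bonded directly to C8, an end of the C8-O3 bond, and separated from C1 by C11. The products are carbon dioxide, built from C7, O3 and the carbonyl oxygen, and a benzene ring made of C1, C11, C2, C8, C9 and C4. Its substituents stand meta to each other: the trifluoromethyl group on C1 and, on C2, the tert-butyl or the methoxy group.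

The barriers are given in electronic energy, in the gas phase; gaps of 1.0 kcal/mol or less are left uncalled; for either member a barrier is the height above the reactant at its lowest located minimum; each structure is the one optimised at B3LYP-D3(BJ)/def2-SVP, whatever the level of its energy.

For the tert-butyl member the barrier at B3LYP/def2-SVP is 15.6 kcal/mol, for the methoxy member it is 16.9 kcal/mol; between the two lies a gap of 1.3 kcal/mol, the tert-butyl member being the lower.

At B3LYP-D3(BJ)/def2-SVP the barrier is 15.3 kcal/mol for the tert-butyl member and 16.6 kcal/mol for the methoxy member: the two lie 1.3 kcal/mol apart, and the tert-butyl member has the lower barrier.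

With the change of level the tert-butyl member's barrier moves by -0.3 kcal/mol and the methoxy member's by -0.3 kcal/mol: taken as the methoxy member's barrier less the tert-butyl member's, the gap is +1.3 kcal/mol before the change and after, the same to the tenth.

Across 329 counted pairs of 247 reactions in this class, 0.3 kcal/mol is the median size of a barrier's move and 0.1 kcal/mol that of a gap's; eight of ten gaps move by 0.3 kcal/mol or less; taken over the 126 pairs whose gap is called at B3LYP/def2-SVP: the same order at B3LYP-D3(BJ)/def2-SVP in 116, the other order in none, too close to call in 10; this pair is one of those counted.

Where a further pair of the class comes in, the gap at B3LYP/def2-SVP stands for the gap at B3LYP-D3(BJ)/def2-SVP, give or take 0.3 kcal/mol in eight cases of ten; against a gap's 0.1 kcal/mol, a barrier's own median move is 0.3 kcal/mol: twice as much or more; none of these numbers says how accurate either level is.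

The gap of this pair moves by 0.0 kcal/mol, which lies within the 0.3 kcal/mol that covers eight cases of ten; and the order stands: the lower barrier is the tert-butyl member's at B3LYP/def2-SVP and at B3LYP-D3(BJ)/def2-SVP.

How often such an estimate holds was counted on some computed cases of the class; for further cases it may hold less often.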